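The forecaster could see the two structures, the bonds that change, the level of theory and the medium, and it could see no number from the calculation. The step as drawn is `C[B:9](C)[C@@H:8]1[CH:7]=[CH:3][C:6](c2ccncc2)=[CH:5]1>>C[B:9](C)[C@H:7]1[CH:8]=[CH:5][C:6](c2ccncc2)=[CH:3]1`. The step drawn here, read from left to right, is a [1,5]-sigmatropic shift of a boryl group around a cyclopentadiene ring. The two sides of this step are mirror images of one molecule, which a drawing without stereo marks does not show: the step is degenerate.

On the left side the boron B9 carries two methyl groups and sits on C8, a carbon of a five-membered ring. In that ring C8 has C7 and C5 as neighbours. The double bonds are C7-C3 and C6-C5, and a pyridyl group stands on C6. On the right side B9 sits on C7, the double bonds are C8-C5 and C3-C6, and the pyridyl group still stands on C6. So B9-C7 forms and B9-C8 breaks, C7-C3 and C6-C5 drop to single bonds, and C8-C5 and C3-C6 rise to double bonds.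

The forecaster pictured a transition state with the boron bridging C7 and C8 over a delocalised ring. It reasoned that the empty orbital on boron would make that bridged shape comfortable. The forecaster argued that the substitution pattern was the same on both sides. It concluded that the transition state should be central, with the two partial bonds to boron close to equal. The forecaster expected both of those bonds to stretch beyond a normal bond from boron to a saturated carbon. For the barrier it reasoned that a boron shift of this kind should be facile, and that the conjugated pyridyl group should bring the barrier down slightly.

Now the calculation, and first its footing. What follows is electronic energy at ωB97M-V/def2-TZVP on geometries from B3LYP-D3(BJ)/def2-SVP in the gas phase wherever nothing else is named, with each barrier counted from the reactant at its lowest located minimum. Across the whole step it gives a reaction energy in electronic energy between the separate, relaxed molecules of the two sides at ωB97M-V/def2-TZVP//B3LYP-D3(BJ)/def2-SVP in the gas phase that comes to 0.0 kcal/mol. The climb comes out as a barrier of 3.8 kcal/mol in electronic energy above the reactant at its lowest located minimum at ωB97M-V/def2-TZVP//B3LYP-D3(BJ)/def2-SVP in the gas phase. The blind forecast of 11.0 kcal/mol for the barrier in electronic energy above the reactant at its lowest located minimum at ωB97M-V/def2-TZVP//B3LYP-D3(BJ)/def2-SVP in the gas phase lies 7.2 kcal/mol over the calculated value.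

Next come the two bonds to boron, taken one at a time. The boron starts out on C8, with B9-C8 measuring 1.62 Å at the reactant end of the path. The optimised transition state has B9-C8 measuring 1.80 Å at the transition state. The forecast of 1.78 Å for B9-C8 is 0.02 Å shorter than the calculated value and counts as a hit. Now the bond on the other side: the product has B9-C7 measuring 1.62 Å at the product end of the path. Going back to the transition state, the structure has B9-C7 measuring 1.80 Å at the transition state. The forecast of 1.78 Å for B9-C7 is 0.02 Å shorter than the calculated value and counts as a hit. B9-C7 at the transition state, 1.80 Å, and B9-C8, 1.80 Å, are about the same.

Lengths are one way to read the saddle point, and bond orders and charges are another. The charges are IAO charges and the bond orders are of Wiberg's kind, in the IAO basis, at B3LYP-D3(BJ)/def2-SVP. Start with the ring. The bonds drawn double on the left carry a bond order of 1.30 for C7-C3 at the transition state and a bond order of 1.39 for C6-C5. The bonds drawn double on the right carry a bond order of 1.31 for C8-C5 and a bond order of 1.39 for C3-C6.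

Then the charges on the three atoms that deal with the boron shift. The boron has a charge of 0.35 e on B9 at the reactant end of the path and a charge of 0.29 e on B9 at the transition state. The carbon it leaves has a charge of -0.23 e on C8 at the reactant end of the path and a charge of -0.19 e on C8 at the transition state. The carbon it moves to has a charge of -0.14 e on C7 at the reactant end of the path and a charge of -0.19 e on C7 at the transition state.

How far have the two bonds to boron come by the transition state? At this point the calculation shows a bond order of 0.51 for B9-C8 and a bond order of 0.52 for B9-C7. B9-C7 has made 54% of its change in bond order, and B9-C8 has made 47% of its change in bond order. The two forming and breaking bonds have made 50% of their change in bond order on average. The blind forecast that the transition state would be central holds: the transition state is central.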